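Question: how high is the barrier of `COc1cccc([C:5]#[N+:4][O-:6])c1.CO[C:7]#[CH:3]>>COc1cccc(-[c:5]2[n:4][o:6][c:7](OC)[cH:3]2)c1`, and which quantity does the word barrier name?

In `COc1cccc([C:5]#[N+:4][O-:6])c1`, C5 carries a methoxyphenyl ring and is bonded to N4, which bears a positive formal charge and carries O6, with its negative formal charge. In `CO[C:7]#[CH:3]`, C7 carries a methoxy group, C3 carries a hydrogen, and the two carbons are joined by a triple bond. Two bonds form, C5-C3 and O6-C7, and they close the five-membered ring of `COc1cccc(-[c:5]2[cH:3][c:7](OC)[o:6][n:4]2)c1`. In that ring the methoxy group stands on C7 and the methoxyphenyl ring on C5.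

The step drawn here, read from left to right, is a 1,3-dipolar cycloaddition of a nitrile oxide to an alkyne.

The forecaster reasoned that the methoxy group on C7 would lower the barrier below that of an alkyne without such a group. It reasoned that C3 should pair with the electrophilic C5, and that this polar matching would lower the barrier as well. The small alkyne should add little cost at the transition state. On the reaction energy the forecaster reasoned that two pi bonds would give way to two sigma bonds. It expected the new ring to add further stabilisation, and that the alkyne's lost conjugation would temper this only slightly.

Now the numbers: unless the sentence names something else, read every energy as electronic energy at ωB97M-V/def2-TZVP on geometries from B3LYP-D3(BJ)/def2-SVP in the gas phase and every barrier as measured from the separated molecules. The calculation finds a 13.5 kcal/mol barrier at ωB97M-V/def2-TZVP//B3LYP-D3(BJ)/def2-SVP in the gas phase, in electronic energy, above the separated molecules. Concerning this height, the blind forecast of 12.0 kcal/mol for the barrier in electronic energy above the separated molecules at ωB97M-V/def2-TZVP//B3LYP-D3(BJ)/def2-SVP in the gas phase proved 1.5 kcal/mol too low, which counts as a hit.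

With zero-point energy, the same saddle point has a 13.8 kcal/mol barrier at ωB97M-V/def2-TZVP//B3LYP-D3(BJ)/def2-SVP in the gas phase, in electronic energy with zero-point energy, above the separated molecules. Enthalpy gives a 13.6 kcal/mol barrier at ωB97M-V/def2-TZVP//B3LYP-D3(BJ)/def2-SVP in the gas phase, in enthalpy, above the separated molecules. Free energy is the next kind, and the harmonic treatment yields a 25.6 kcal/mol barrier at ωB97M-V/def2-TZVP//B3LYP-D3(BJ)/def2-SVP in the gas phase, in free energy (harmonic, 1 atm), above the separated molecules.

The treatment of low modes after Grimme places each vibration's entropy between that of a harmonic oscillator and that of a free rotor, closer to the rotor the softer the vibration, while zero-point energy and enthalpy stay harmonic. With this treatment the saddle point stands at a 26.5 kcal/mol barrier at ωB97M-V/def2-TZVP//B3LYP-D3(BJ)/def2-SVP in the gas phase, in free energy (low modes after Grimme, 1 atm), above the separated molecules. A change of standard state then gives a 24.6 kcal/mol barrier at ωB97M-V/def2-TZVP//B3LYP-D3(BJ)/def2-SVP in the gas phase, in free energy (low modes after Grimme, 1 M), above the separated molecules. The harmonic counterpart is a 23.7 kcal/mol barrier at ωB97M-V/def2-TZVP//B3LYP-D3(BJ)/def2-SVP in the gas phase, in free energy (harmonic, 1 M), above the separated molecules.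

What remains is where the step leads. The path ends with a -90.0 kcal/mol reaction energy at ωB97M-V/def2-TZVP//B3LYP-D3(BJ)/def2-SVP in the gas phase, in electronic energy, between the minima at the two ends of the path. The geometry level has a -84.0 kcal/mol reaction energy at B3LYP-D3(BJ)/def2-SVP in the gas phase, in electronic energy, between the minima at the two ends of the path. The separated molecules have a -94.9 kcal/mol reaction energy at ωB97M-V/def2-TZVP//B3LYP-D3(BJ)/def2-SVP in the gas phase, in electronic energy, between the separate, relaxed molecules of the two sides. The blind forecast of -66.0 kcal/mol for the reaction energy in electronic energy between the separate, relaxed molecules of the two sides at ωB97M-V/def2-TZVP//B3LYP-D3(BJ)/def2-SVP in the gas phase proved 28.9 kcal/mol too high.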